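`CC(C)([CH:4]=[O:9])[NH:6][CH:5](O)[CH3:2]`

Six atoms make up the ring of the reacting atoms at the saddle point of this step: C4, O9, H2, C2, C5 and N6. The step as drawn is `CC(C)([CH:4]=[O:9])[NH:6][CH:5](O)[CH3:2]>>CC1(C)[CH:4]([OH:9])[NH:6]1.O[CH:5]=[CH2:2]`. In the reactant, N6 links C5 to the carbon with the two methyl groups. C5 carries a hydroxyl group and the methyl carbon C2, and the carbon with the two methyl groups also carries the aldehyde carbon C4. One product, `CC1(C)[NH:6][CH:4]1[OH:9]`, has a ring of three atoms, made of C4, N6 and the carbon with the two methyl groups, and it has a hydroxyl group on C4. The other, `[CH2:2]=[CH:5]O`, has a hydroxyl group on C5. Reading the two sides against each other, two bonds form, N6-C4 and O9-H2, and two break, C2-H2 and C5-N6. C4-O9 drops to a single bond, and C5-C2 rises to a double bond.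

The saddle point and the minima on both sides were optimised at B3LYP-D3(BJ)/def2-SVP. How high is the barrier at that level? What do M06-2X/def2-TZVP and ωB97M-V/def2-TZVP, as single points on those geometries, give for the barrier and the reaction energy? Barriers are counted from the minimum at the reactant end of the path; unless something else is named they are given in electronic energy, in the gas phase, at B3LYP-D3(BJ)/def2-SVP. The calculation finds a 73.4 kcal/mol barrier in electronic energy above the minimum at the reactant end of the path at B3LYP-D3(BJ)/def2-SVP in the gas phase. The two ends of the step are separated by a 31.4 kcal/mol reaction energy in electronic energy between the minima at the two ends of the path at B3LYP-D3(BJ)/def2-SVP in the gas phase.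

The next level is a single point on those geometries. For the same step, the computed climb comes out as a 79.3 kcal/mol barrier in electronic energy above the minimum at the reactant end of the path at M06-2X/def2-TZVP//B3LYP-D3(BJ)/def2-SVP in the gas phase. Going from B3LYP-D3(BJ)/def2-SVP to M06-2X/def2-TZVP//B3LYP-D3(BJ)/def2-SVP, in electronic energy in the gas phase, raises the barrier, counted from the minimum at the reactant end of the path, by 5.9 kcal/mol. The two ends of the step are now separated by a 29.5 kcal/mol reaction energy in electronic energy between the minima at the two ends of the path at M06-2X/def2-TZVP//B3LYP-D3(BJ)/def2-SVP in the gas phase.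

The remaining level is again a single point on those geometries. Here the computed climb comes out as a 78.9 kcal/mol barrier in electronic energy above the minimum at the reactant end of the path at ωB97M-V/def2-TZVP//B3LYP-D3(BJ)/def2-SVP in the gas phase. Going from B3LYP-D3(BJ)/def2-SVP to ωB97M-V/def2-TZVP//B3LYP-D3(BJ)/def2-SVP, in electronic energy in the gas phase, raises the barrier, counted from the minimum at the reactant end of the path, by 5.5 kcal/mol. Between the two ends of the step, the calculation places a 31.9 kcal/mol reaction energy in electronic energy between the minima at the two ends of the path at ωB97M-V/def2-TZVP//B3LYP-D3(BJ)/def2-SVP in the gas phase.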